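A: Start at the reactant end, with every bond as drawn. The molecule is `CCNC(=O)O`, and with labels on the reacting atoms it is `O[C:6](=[O:5])[NH:1][CH2:2][CH3:7]`. An ethyl group, C2 and C7, hangs on the nitrogen N1. N1 carries the carbon C6, and C6 carries the doubly bonded oxygen O5 and a hydroxyl group.

B: And the products?

A: Ethene, `C=C`, and `N=C(O)O`. The whole change is `O[C:6](=[O:5])[NH:1][CH2:2][CH3:7]>>[CH2:7]=[CH2:2].O[C:6]([OH:5])=[NH:1]`.

B: Then let us list the bonds. H7 sits on C7 in the reactant and on O5 in the product.

A: Yes. C7-H7 breaks and O5-H7 forms. C2-N1 breaks as well, which frees the two carbons. C2-C7 rises to a double bond. N1-C6 rises to a double bond too, and C6-O5 drops to a single bond.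

B: Count the atoms that take part: N1, C2, C7, H7, O5, C6. Do they close a ring?

A: At the transition state the reacting atoms form a ring of six atoms.

B: So what is open? Where on the path does the transition state lie? How high is it? And do these bonds change in one go or in separate stages?

A: Two conventions, then we walk. On the energies, the level is B3LYP-D3(BJ)/def2-SVP in the gas phase and the energies are given in electronic energy, unless something else is named; a barrier is counted from the minimum at the reactant end of the path. On the bonds, the bond orders are of Wiberg's kind, in the IAO basis and the charges are IAO charges.

B: Take a point on the way up. What I want to see there is how close H7 stands to O5, and how long the link from C2 to the nitrogen is.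

A: The calculation finds that at 25% of the stretch of the path in which the bonds change the electronic energy at B3LYP-D3(BJ)/def2-SVP in the gas phase is 45.6 kcal/mol above the minimum at the reactant end of the path, with O5-H7 at 1.74 Å (bond order 0.06), C7-H7 at 1.10 Å (0.87), C2-N1 at 1.87 Å (0.80).

B: Next I look for the top. Where is it?

A: In the calculation the transition state comes at 62% of the stretch of the path in which the bonds change. Going by the bonds themselves, judged by how far the bond changes have come, the transition state is central.

B: H7 is the atom held between two partners there. How does it stand between C7 and O5?

A: The bond orders say that at the transition state, C7-H7 and O5-H7 are about equally far along.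

B: And the question of stages?

A: Along the path the bonds change in one stage.

B: Now the height.

A: The top of the path stands for a 70.0 kcal/mol barrier in electronic energy above the minimum at the reactant end of the path at B3LYP-D3(BJ)/def2-SVP in the gas phase. A single-point energy on the same geometries yields a 71.2 kcal/mol barrier in electronic energy above the minimum at the reactant end of the path at ωB97M-V/def2-TZVP//B3LYP-D3(BJ)/def2-SVP in the gas phase.

B: Then go past the top. On the product side I want to know where H7 has ended up and what is left between C2 and N1.

A: Beyond the saddle point, at 75% of the stretch of the path in which the bonds change the electronic energy at B3LYP-D3(BJ)/def2-SVP in the gas phase is 64.2 kcal/mol above the minimum at the reactant end of the path, with O5-H7 at 1.03 Å (bond order 0.68), C7-H7 at 1.67 Å (0.16), C2-N1 at 2.26 Å (0.15).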